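Which bonds have to be made and broken in `c1cc(ccc1Br)C1=NN([C@H](C1)c1cc(cc[c:1]1[O-:8])Br)C(C)=O.C[CH2:3][Br:9]>>c1cc(Br)cc([C@@H]2N(N=C(C2)c2ccc(cc2)Br)C(=O)C)[c:1]1[O:8][CH2:3]C.[Br-:9]`? O8-C3 forms, joining the oxygen of the substrate to the methylene carbon of the bromoethane, and C3-Br9 breaks, which sets Br9 loose as bromide. In the substrate O8 is bonded to the ring carbon C1 and carries the formal negative charge; in the product O8 is bonded to both C1 and C3. The five-membered ring with its two adjacent nitrogens and the two bromine atoms on the aryl rings are drawn unchanged on both sides. The drawing shows a substitution of halide by an aryloxide.

A sceptic asks what a barrier for this step means. Which kind of energy is being quoted, and from what zero is it counted?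

A first number needs its convention named: the measure is gas-phase electronic energy, from the separate molecules, unless said otherwise. A neural network potential named OrbMol v2 produced energies and coordinates. The saddle point carries a barrier of 3.4 kcal/mol in electronic energy above the isolated molecules. The path began from one starting conformer.

Does the kind of energy change that answer? Free energy is the kind on hand beside the electronic one, and its treatment of soft vibrations needs defining. After Grimme, each vibration's entropy lies between that of a harmonic oscillator and that of a free rotor, the softer the vibration the closer to the rotor, while zero-point energy and enthalpy stay harmonic. Free energy (298 K, 1 atm, low modes treated after Grimme) in place of electronic energy raises the barrier from the separate molecules by 13.1 kcal/mol. The saddle point then carries a barrier of 16.5 kcal/mol in free energy above the isolated molecules.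

And the zero? What is the barrier worth once the two partners are counted as one bound pair? The same saddle point then carries a barrier of 15.2 kcal/mol in electronic energy above the complex of the two partners. Counting from the complex of the two partners instead of the separate molecules adds 11.8 kcal/mol to the electronic barrier. Its companion in the other kind of energy is a barrier of 15.5 kcal/mol in free energy above the partners' complex. The potential was fitted to ωB97M-V in def2-TZVPD.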